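What has to be made and broken in `CO[C@H:2]1[C:5](=O)[CH:7]=[C:1]1C(C)=O>>CO/[CH:2]=[C:1](/C(C)=O)[CH:7]=[C:5]=O`? One bond has to break, C5-C2, and no pair of atoms that stands apart in the reactant has to join. Three bonds change their order as drawn: C5-C7 rises to a double bond, C1-C2 rises to a double bond, and C7-C1 drops to a single bond.

Which skeleton carries these bonds? The reactant `CO[C@H:2]1[C:5](=O)[CH:7]=[C:1]1C(C)=O` is a four-membered carbocycle, joined in the order C1, C2, C5, C7. C2 carries the methoxy group and one hydrogen, and it is the one stereocentre. C5 is the ketone carbon of the ring. C7 carries one hydrogen, and C1 carries the acetyl group. The ring double bond lies between C7 and C1.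

What does the break do to that skeleton? C5-C2 is the ring bond between the ketone carbon and the methoxy-bearing carbon, so the ring opens and leaves a chain of four carbons running C2, C1, C7, C5.

What stands at the ends of that chain? In the product `CO/[CH:2]=[C:1](\[CH:7]=[C:5]=O)C(C)=O`, C5 is a ketene carbon, double-bonded to C7 and to its oxygen. C2 is now a vinyl carbon that bears the methoxy group and its hydrogen, double-bonded to C1, and C1 still holds the acetyl group. C2 is a stereocentre in the reactant and none in the product. The methoxy group and the acetyl group keep all their own bonds, and reactant and product are isomers.

How high is the saddle point between these two structures? No structure was relaxed in a solvent: each number there rests on single points at the gas-phase geometries and is set against the gas phase; energies are electronic, at B3LYP-D3(BJ)/def2-SVP, the barrier counted from the minimum at the reactant end of the path; 0.5 kcal/mol or less counts as about the same. For this ring opening the calculation gives a barrier of 29.9 kcal/mol in the gas phase.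

Acetonitrile raises the barrier by 1.4 kcal/mol in the conductor-like model and raises it by 1.9 kcal/mol in SMD. Toluene raises the barrier by 0.7 kcal/mol in the conductor-like model and raises it by 1.2 kcal/mol in SMD. In the conductor-like model the barrier comes out 0.7 kcal/mol higher in acetonitrile than in toluene.

The charges are IAO charges. The labelled atoms are the carbons of the ring in the reactant as drawn, C1, C2, C5 and C7: C5-C2 breaks, C5-C7 and C1-C2 rise to double bonds, and C7-C1 drops to a single bond. At the transition state the labelled atoms bear about as much charge, signs aside, as at the reactant end of the path. In every 100 steps computed alike whose labelled atoms bear about as much charge, signs aside, at the transition state, acetonitrile in the conductor-like model lowers the barrier in 51, raises it in 16 and leaves it about the same in 33: this step belongs to the 16 with the higher barrier; in SMD acetonitrile raises this step's barrier.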